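At the reactant end of the path no bond has begun to change, and the two molecules are those on the left of the reaction as drawn: `CC(C)O[C:10](=[O:4])[CH:5]=[C:3]=[O:9].C[C:1]#[CH:7]>>CC(C)O[c:10]1[o:4][c:1](C)[cH:7][c:3](=[O:9])[cH:5]1`.

The step drawn here, read from left to right, is a [4+2] cycloaddition of an alpha-oxoketene with an alkyne to a 4H-pyran-4-one.

One molecule, `CC(C)O[C:10](=[O:4])[CH:5]=[C:3]=[O:9]`, is the alpha-oxoketene. Its ketene carbon C3 carries a double bond to O9 and a double bond to C5, and C5 bears one hydrogen. C5 is joined by a single bond to C10, the carbon of the ester group, and C10 carries the carbonyl oxygen O4 and an isopropoxy group. The other molecule, `[CH:7]#[C:1]C`, is propyne: C1 and C7 are joined by a triple bond, C1 bears a methyl group and C7 bears one hydrogen.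

Two bonds form. O4-C1 joins the carbonyl oxygen of the ester group to the alkyne carbon with the methyl group. C3-C7 joins the ketene carbon to the alkyne carbon with the hydrogen. As drawn, no bond breaks outright, and the remaining changes are changes of bond order. O4-C10 drops to a single bond. C10-C5 rises to a double bond. C5-C3 drops to a single bond. C1-C7, a triple bond in propyne, is a double bond in the product. C3-O9 is drawn as a double bond on both sides.

The product, `C[c:1]1[cH:7][c:3](=[O:9])[cH:5][c:10](OC(C)C)[o:4]1`, is a six-membered ring. Going round it from the ring oxygen, one meets O4, then C1 with its methyl group, C7 with its hydrogen, C3 with its carbonyl oxygen O9, C5 with its hydrogen and C10 with the isopropoxy group, which closes back onto O4. The oxygen O4 has thus passed from a carbonyl oxygen to a ring oxygen, while O9 stays a carbonyl oxygen, now on the ring carbon C3. The isopropoxy group stands on C10 on both sides of the reaction, directly next to the reacting atom O4, and the methyl group stands on the reacting atom C1.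

Energies are electronic, at B3LYP-D3(BJ)/def2-SVP in the gas phase, counted from the complex of the two partners; how far a bond has come means the share made of its change in Wiberg bond order between the path's two ends. This step's barrier is 20.0 kcal/mol and its reaction energy -43.3 kcal/mol. At the saddle point O4-C1 measures 2.35 Å (bond order 0.11) and C3-C7 measures 1.93 Å (bond order 0.44). There the two forming bonds have come 26% of their way on the mean; in its class, 102 steps computed alike, the median is 24% and eight of ten lie between 15% and 27%: this step lies at the upper edge of that span, within a point of its end. Cut in two at their median reaction energy, -58.8 kcal/mol, these steps part so: the more downhill half has its saddle points at a median of 21%, the other half at 26%: in this class the bonds have come less far at the saddle points of the more downhill steps; this step is of the less downhill half. Over 116 classes computed alike the classes' saddle points lie at a median of 27% in the most downhill third of the classes, by their median reaction energies (-107.7 kcal/mol to -31.9 kcal/mol), of 40% in the middle third and of 51% in the third at the uphill end (-6.0 kcal/mol to +37.8 kcal/mol); this step's class, at -58.8 kcal/mol, stands in the first third; for related steps textbooks know this direction, the more downhill the earlier the saddle point, as the Hammond postulate. Over the steps of this step's class the bond in O4-C1's place is the further along at the saddle point in 0 of every 100, the one in C3-C7's place in 81; in 19 the two are level or no call can be made; in this step C3-C7 is the further along. On a next step of this step's class allow for 9 points to either side of the class's median: eight of ten or more of its steps lie within that; less far the more downhill that next step is.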